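A: On seeing `[H]/N=[CH:8]\[CH:5](C)/[C:9](O)=[CH:2]/C` beside `[H]/N=[CH:8]\[CH:2](C)/[C:9](O)=[CH:5]\C`, the forecaster thought of a shift of the iminomethyl carbon C8 along the three-carbon enol unit made of C5, C9 and C2.

B: Read me the drawing before the reasoning.

A: In the reactant C8 is bonded to C5, and the carbon-carbon double bond joins C9 and C2. In the product C8 is bonded to C2, and the double bond joins C9 and C5. C5-C8 breaks and C8-C2 forms. C9 carries the hydroxyl group, and C5 and C2 each carry a methyl group, on both sides of the arrow.

B: What did the forecaster make of the two ends?

A: The forecaster reasoned that the two termini bear the same substituent pattern. From that it expected a nearly symmetric transition state, with C8 expected to stand roughly equidistant from C5 and C2. Both distances should be long, it thought, as weak partial bonds would be. With symmetric partners the saddle point would lie midway along the path, and the forecaster concluded that it would be central.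

B: And the height of the climb?

A: The forecaster argued that a thermal shift of this kind would lack an easy allowed route. It expected help from the imine on C8 and from the hydroxyl group on C9, which should feed the allyl unit. The forecaster judged that cleaving a carbon-carbon single bond with only partial repayment from the new bond would still be costly. Its barrier guess would sit below what it pictured for a bare hydrocarbon shift.

B: Then to the optimised saddle point. What ring do the reacting atoms make?

A: C8, C5, C9 and C2 form a ring of four atoms at the transition state, and the path runs in one stage. The structure there has a single imaginary frequency of 637i cm-1.

B: Where does C8 stand relative to its new partner?

A: The calculation finds C8-C2 measuring 2.11 Å at the transition state, against C8-C2 measuring 1.53 Å at the product end of the path. On that distance, the blind forecast of 2.18 Å for C8-C2 at the transition state came out 0.07 Å too long, which counts as a hit.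

B: And relative to the carbon it is leaving?

A: That bond starts as C5-C8 measuring 1.53 Å at the reactant end of the path, and the saddle point shows C5-C8 measuring 2.10 Å at the transition state. The forecast of 2.15 Å for C5-C8 came out 0.05 Å too long, which counts as a hit.

B: Lengths are one gauge. What do the bond orders say?

A: A word on definitions: the charges are IAO charges and the bond orders are of Wiberg's kind, in the IAO basis, at B3LYP-D3(BJ)/def2-SVP. The optimised structure has C8-C2 with a bond order of 0.34 at the transition state and C5-C8 with a bond order of 0.35. Along the enol backbone it has C5-C9 with a bond order of 1.19 and C9-C2 with a bond order of 1.21.

B: How far along is each of the two bonds to C8?

A: In terms of progress, C8-C2 has covered 34% of the way to its product bond order, while C5-C8 has covered 65% of the way to its product bond order. For the pair, the two forming and breaking bonds have made 50% of their change in bond order on average.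

B: Which places the saddle point where on the path?

A: As to its position, the blind forecast that the transition state would be central holds: the transition state is central.

B: Does the imaginary mode share the motion between the two bonds?

A: It does: of the stretching of the two forming and breaking bonds in the imaginary mode, C8-C2 makes up 52%, and of the stretching of the two forming and breaking bonds in the imaginary mode, C5-C8 makes up 48%.

B: Any charge movement on the carbons?

A: C8 goes from a charge of 0.04 e on C8 at the reactant end of the path to a charge of 0.10 e on C8 at the transition state. C5 goes from a charge of -0.15 e on C5 at the reactant end of the path to a charge of -0.26 e on C5 at the transition state.

B: Now the energies. By what convention?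

A: The convention is this: unless something else is named, an energy here is an electronic energy at ωB97M-V/def2-TZVP on geometries from B3LYP-D3(BJ)/def2-SVP in the gas phase, and a barrier is counted from the minimum at the reactant end of the path. Between the two ends the computed path has a 1.4 kcal/mol reaction energy in electronic energy between the minima at the two ends of the path at ωB97M-V/def2-TZVP//B3LYP-D3(BJ)/def2-SVP in the gas phase.

B: And the barrier, across the methods?

A: The geometry level itself yields a barrier of 64.5 kcal/mol in electronic energy above the minimum at the reactant end of the path at B3LYP-D3(BJ)/def2-SVP in the gas phase. A second functional on the same structures yields a barrier of 66.9 kcal/mol in electronic energy above the minimum at the reactant end of the path at M06-2X/def2-TZVP//B3LYP-D3(BJ)/def2-SVP in the gas phase. The reference value is a barrier of 69.3 kcal/mol in electronic energy above the minimum at the reactant end of the path at ωB97M-V/def2-TZVP//B3LYP-D3(BJ)/def2-SVP in the gas phase.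

B: Set against the number given beforehand?

A: The blind forecast of 42.0 kcal/mol for the barrier in electronic energy above the minimum at the reactant end of the path at ωB97M-V/def2-TZVP//B3LYP-D3(BJ)/def2-SVP in the gas phase came out 27.3 kcal/mol too low.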